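Let us start with what stands on the reacting atoms. On the left of the board we have `Cl[C:2](=[CH2:3])[CH:7]=[O:6]`: C2 carries a chlorine atom and is bonded to the methylene carbon C3 and to C7, the carbon of the aldehyde group, whose oxygen is O6. Beside it we have `CO[C:8]1=[CH:5]CCCC1`: a six-membered ring with a double bond between C8 and C5, where C8 carries a methoxy group and C5 carries one hydrogen. On the right we draw `CO[C@:8]12CCCC[C@H:5]1[CH2:3][C:2](Cl)=[CH:7][O:6]2`.

Reading across, we see two bonds form, C3-C5 and O6-C8. C2-C7 rises to a double bond. C3-C2 drops to a single bond, C7-O6 drops to a single bond, and C5-C8 drops to a single bond. The chlorine atom stays on C2, and the methoxy group stays on C8.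

We take the saddle point of this step and the minima on both sides from optimisations at B3LYP-D3(BJ)/def2-SVP. At that saddle point the reacting atoms form a ring of six atoms, and its shape is exo. As drawn, from left to right, this step is a hetero-Diels-Alder reaction of a heterodiene with an alkene. The group on the reacting carbon of the ring sits under the diene's two inner atoms, and the ring that holds the reacting double bond points away from them.

Every other level on our board is a single point on those geometries. What does each of those levels do to the barrier? How high is the barrier at each level? And what reaction energy belongs to each one?

Unless the sentence names something else, read every energy as electronic energy at B3LYP-D3(BJ)/def2-SVP in the gas phase and every barrier as measured from the separated molecules.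

We begin with one basis set after another, and set against B3LYP-D3(BJ)/def2-SVP, B3LYP-D3(BJ)/6-31G(d)//B3LYP-D3(BJ)/def2-SVP moves the barrier, counted from the separated molecules, by 0.7 kcal/mol: the two values count as about the same; both barriers are in electronic energy in the gas phase. Now the name of the functional changes as well, and set against B3LYP-D3(BJ)/def2-SVP, M06-2X/6-311+G(d,p)//B3LYP-D3(BJ)/def2-SVP raises the barrier, counted from the separated molecules, by 3.9 kcal/mol; both barriers are in electronic energy in the gas phase. We come to the last name on the board, and set against B3LYP-D3(BJ)/def2-SVP, ωB97X-D/6-311+G(d,p)//B3LYP-D3(BJ)/def2-SVP raises the barrier, counted from the separated molecules, by 3.8 kcal/mol; both barriers are in electronic energy in the gas phase.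

With the shifts written down, we turn to the barriers themselves. Our reference entry is a barrier that comes to 8.6 kcal/mol above the separated molecules, in electronic energy at B3LYP-D3(BJ)/def2-SVP in the gas phase. Next to it we write a barrier that comes to 7.9 kcal/mol above the separated molecules, in electronic energy at B3LYP-D3(BJ)/6-31G(d)//B3LYP-D3(BJ)/def2-SVP in the gas phase. The third entry is a barrier that comes to 12.5 kcal/mol above the separated molecules, in electronic energy at M06-2X/6-311+G(d,p)//B3LYP-D3(BJ)/def2-SVP in the gas phase. The fourth entry is a barrier that comes to 12.4 kcal/mol above the separated molecules, in electronic energy at ωB97X-D/6-311+G(d,p)//B3LYP-D3(BJ)/def2-SVP in the gas phase.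

Now we look at the two ends of the step, in the same order of names. We begin this column with a reaction energy of -36.9 kcal/mol between the separate, relaxed molecules of the two sides, in electronic energy at B3LYP-D3(BJ)/def2-SVP in the gas phase. Under it goes a reaction energy of -36.3 kcal/mol between the separate, relaxed molecules of the two sides, in electronic energy at B3LYP-D3(BJ)/6-31G(d)//B3LYP-D3(BJ)/def2-SVP in the gas phase. The third line carries a reaction energy of -39.2 kcal/mol between the separate, relaxed molecules of the two sides, in electronic energy at M06-2X/6-311+G(d,p)//B3LYP-D3(BJ)/def2-SVP in the gas phase. The column closes with a reaction energy of -36.8 kcal/mol between the separate, relaxed molecules of the two sides, in electronic energy at ωB97X-D/6-311+G(d,p)//B3LYP-D3(BJ)/def2-SVP in the gas phase.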